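Start with what sits on the reacting atoms. The first partner is `C/[N+:4]([O-:3])=[CH:9]/c1ccccc1F`, and the second is `FC[C:2]#[CH:6]`. In the first, C9 carries an ortho-fluorophenyl group and a hydrogen, and N4 carries a methyl group and O3. In the second, C2 carries the fluoromethyl group, and C6 is the terminal carbon with its hydrogen. The step as drawn is `C/[N+:4]([O-:3])=[CH:9]/c1ccccc1F.FC[C:2]#[CH:6]>>C[N:4]1[O:3][CH:6]=[C:2](CF)[C@H:9]1c1ccccc1F`.

The step drawn here, read from left to right, is a 1,3-dipolar cycloaddition of a nitrone to an alkyne.

Two bonds form, C9-C2 and O3-C6. C9-N4 drops to a single bond, and C2-C6 drops to a double bond. The product has a five-membered ring with the aryl group and the fluoromethyl group on neighbouring carbons.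

The forecaster reasoned that the alkyne would be a poorer partner than an activated alkene. It expected the nitrone to pay for losing its delocalization and for turning its aryl group out of conjugation. The forecaster thought that the fluoromethyl group would help a little by lowering the alkyne orbitals. It judged that the aryl group would stabilise the nitrone and make it less reactive. Two groups on neighbouring atoms would also push the barrier up a bit. The forecaster expected an exothermic step because two pi bonds would give way to two new sigma bonds.

Now for the numbers. Unless something else is named, barriers are counted from the separated molecules and given in electronic energy, in the gas phase, at ωB97M-V/def2-TZVP//B3LYP-D3(BJ)/def2-SVP. The calculation finds a 13.2 kcal/mol barrier at ωB97M-V/def2-TZVP//B3LYP-D3(BJ)/def2-SVP in the gas phase, in electronic energy, above the separated molecules. The blind forecast of 18.0 kcal/mol for the barrier in electronic energy above the separated molecules at ωB97M-V/def2-TZVP//B3LYP-D3(BJ)/def2-SVP in the gas phase lies 4.8 kcal/mol over the calculated value.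

Zero-point energy is the first correction, and with it the climb comes to a 14.1 kcal/mol barrier at ωB97M-V/def2-TZVP//B3LYP-D3(BJ)/def2-SVP in the gas phase, in electronic energy with zero-point energy, above the separated molecules. Enthalpy is next, with a 13.6 kcal/mol barrier at ωB97M-V/def2-TZVP//B3LYP-D3(BJ)/def2-SVP in the gas phase, in enthalpy, above the separated molecules. Free energy comes after that, and the harmonic treatment gives a 26.7 kcal/mol barrier at ωB97M-V/def2-TZVP//B3LYP-D3(BJ)/def2-SVP in the gas phase, in free energy (harmonic, 1 atm), above the separated molecules. The barrier, counted from the separated molecules, rises by 13.5 kcal/mol when free energy (harmonic, 1 atm) takes the place of electronic energy at B3LYP-D3(BJ)/def2-SVP in the gas phase. Handling the low modes after Grimme leads to a 27.4 kcal/mol barrier at ωB97M-V/def2-TZVP//B3LYP-D3(BJ)/def2-SVP in the gas phase, in free energy (low modes after Grimme, 1 atm), above the separated molecules.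

The standard state says at what concentration or pressure the molecules are counted: for dissolved molecules it is a fixed concentration, for a gas a fixed pressure. On the concentration basis, the harmonic treatment has a 24.8 kcal/mol barrier at ωB97M-V/def2-TZVP//B3LYP-D3(BJ)/def2-SVP in the gas phase, in free energy (harmonic, 1 M), above the separated molecules. The Grimme treatment has a 25.5 kcal/mol barrier at ωB97M-V/def2-TZVP//B3LYP-D3(BJ)/def2-SVP in the gas phase, in free energy (low modes after Grimme, 1 M), above the separated molecules.

Now to where the step leads. The path ends with a reaction energy of -43.3 kcal/mol at ωB97M-V/def2-TZVP//B3LYP-D3(BJ)/def2-SVP in the gas phase, in electronic energy, between the minima at the two ends of the path. The geometry method gives a reaction energy of -39.2 kcal/mol at B3LYP-D3(BJ)/def2-SVP in the gas phase, in electronic energy, between the minima at the two ends of the path. The separated molecules give a reaction energy of -48.5 kcal/mol at ωB97M-V/def2-TZVP//B3LYP-D3(BJ)/def2-SVP in the gas phase, in electronic energy, between the separate, relaxed molecules of the two sides. The blind forecast of -46.0 kcal/mol for the reaction energy in electronic energy between the separate, relaxed molecules of the two sides at ωB97M-V/def2-TZVP//B3LYP-D3(BJ)/def2-SVP in the gas phase lies 2.5 kcal/mol over the calculated value.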